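`FC(F)(F)[C:1]#[N+:4][S-:5].CC[C:9](C1CC1)=[O:6]`

Which bonds among C1, N4, S5, C9 and O6 have to be made and broken in `FC(F)(F)[C:1]#[N+:4][S-:5].CC[C:9](C1CC1)=[O:6]>>CC[C@@:9]1(C2CC2)[C:1](C(F)(F)F)=[N:4][S:5][O:6]1`? As drawn, from left to right, this step is a 1,3-dipolar cycloaddition of a nitrile sulfide to a carbonyl group. This way round is one of two ways in which these two partners could add; calculation alone does not settle which way such partners take in an experiment.

Start with the left side, where you have two molecules. One is the nitrile sulfide `FC(F)(F)[C:1]#[N+:4][S-:5]`: a trifluoromethyl group stands on C1, a triple bond joins C1 to N4, N4 carries a formal plus charge, and the terminal S5 carries a formal minus charge. The other is the ketone `CC[C:9](=[O:6])C1CC1`, in which C9 bears an ethyl group and a cyclopropyl group and is double-bonded to O6.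

What stands on the right? You find one molecule, `CC[C@:9]1(C2CC2)[O:6][S:5][N:4]=[C:1]1C(F)(F)F`, with no formal charges. It contains a new five-membered ring. Go round that ring from C9 and you meet C1, N4, S5 and O6, and O6 is bonded back to C9.

Which bonds are new? C1-C9 forms, joining carbon to carbon, and S5-O6 forms, joining sulfur to oxygen. And what is gone? C9-O6 drops to a single bond, and C1-N4, triple on the left, is a double bond on the right. What sits at C9 in the product? You count four different neighbours: C1, O6, the ethyl group and the cyclopropyl group, and the drawing gives this centre one configuration.

All energies are electronic energies in the gas phase; a reaction energy is the difference between the separate, relaxed molecules of the two sides; both levels are run on one set of geometries, from B3LYP-D3(BJ)/def2-SVP. The reaction energy of this step is -18.7 kcal/mol at B3LYP-D3(BJ)/def2-SVP, -18.0 kcal/mol at B3LYP-D3(BJ)/def2-TZVP: a shift of +0.7 kcal/mol. Within the class, over 63 counted steps, the median shift is +2.9 kcal/mol, with eight of ten between +2.2 kcal/mol and +3.5 kcal/mol; not among those counted, this step lies under that span. On a further step of the class, add 2.9 kcal/mol to its reaction energy at B3LYP-D3(BJ)/def2-SVP to estimate the one at B3LYP-D3(BJ)/def2-TZVP, allowing 0.7 kcal/mol, as far as that span reaches from the median; what the margin covers is the shift's spread among the counted steps, not the error of either level. Applied to this step, the rule turns -18.7 kcal/mol into -15.8 kcal/mol (plus 2.9 kcal/mol), against -18.0 kcal/mol at B3LYP-D3(BJ)/def2-TZVP, a gap of 2.2 kcal/mol, outside the margin. With the geometries unchanged, a better level, ωB97M-V/def2-TZVP, gives this step a reaction energy of -30.7 kcal/mol.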